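How high is the barrier for this step on cobalt? Here it is, from start to end: `[CoH:3]<-1(<-[C-]#[O+])(<-[C-:4]#[O+])(<-[P:2](C)(C)C)<-[CH2:1]=[CH:6]1[C@]1(C)CC[C@H](C[C@H]1C(=C)C)C(=C)COC(c1cccnc1)=O>>[Co:3]([C@@H:6]([CH3:1])[C@]1(C)CC[C@@H](C(COC(c2cccnc2)=O)=C)C[C@H]1C(=C)C)(<-[C-:4]#[O+])(<-[C-]#[O+])<-[P:2](C)(C)C`

Arrows mark atoms through which ligands lend electrons to the metal, and neighbouring carbons with arrows are held side-on as one unit. The change drawn is an insertion of an alkene into a cobalt-hydrogen bond that gives the branched alkyl. At the start Co3 bears trimethylphosphine and two carbon monoxide ligands, along with H3 and the side-on alkene C1-C6. C6 bears a six-membered ring, and that ring carries a methyl, an isopropenyl and a side chain ending in a nicotinate ester. At the start P2 stands beside H3 on Co3, and at the end it still stands beside H3. The drawing omits it, but at the end H3 and C1 are still held by Co3, an agostic contact. The source of energies and structures is the neural network potential OrbMol v2; OrbMol v2 approximates ωB97M-V/def2-TZVPD, and a small network trained at this level on like steps corrected geometries and energies alike. All three points were treated with paired spins, as a singlet.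

The forecaster was given the structures, the type of step, the method and a remark on the start, and no number. The forecaster read the start as a saturated, five-coordinate metal and the end as a four-coordinate, electron-poor alkyl, propped up only by whatever weak agostic contact it could find. It reasoned that the carbonyls drained the hydride while the phosphine pushed density back, and that the phosphine, standing beside H3, also crowded the turning alkene. It judged that the alkene first had to rotate into the plane of the Co3-H3 bond, paying extra on top of the migration by disturbing back-donation and pressing the ring substituent against the ligands. It noted that the branched direction put the metal on C6, a secondary carbon right next to a quaternary ring carbon, and expected that congestion to lift both the saddle point and the end point. It held that hydrogen migration on cobalt tends to be easy, but that rotation and crowding pushed this one to a moderate barrier, with an uphill step and some recovery from an agostic contact. Since the step ran uphill, it expected a moderately late saddle point, with H3 well on its way to C1 and the metal keeping contact with it.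

Now the energies. The scale is gas-phase electronic energy, from the starting minimum. The calculation finds a climb of 10.5 kcal/mol to the saddle point. The barrier belongs to one starting conformer. One arrangement of the ligands was computed, and no other reactive group of the molecule was examined. The guess for the barrier, 15.0 kcal/mol, came out 4.5 kcal/mol too high. The second minimum sits 2.5 kcal/mol above the first, which leaves a return barrier of 8.0 kcal/mol. For the end minus the start the guess came to 7.0 kcal/mol, 4.5 kcal/mol too high. The electronic energies contain no zero-point energy, and a hydrogen moves in this step.

Now the geometry. C1-H3 forms while Co3-H3 and Co3-C1 turn into an agostic contact. C1-H3 is 1.61 Å in the transition state and 1.16 Å in the product form; the guess of 1.62 Å for C1-H3 in the transition structure proved 0.01 Å too long. Co3-H3 stands at 1.50 Å at the saddle point, against 1.46 Å in the reactant form and 1.75 Å in the product form; on Co3-H3 at the transition state the forecaster gave 1.57 Å, which is 0.07 Å too long. At the transition state Co3-C1 reads 2.07 Å; it is 2.05 Å in the reactant form and 2.19 Å in the product form. In the reactant form C6-C1 is 1.40 Å, at the saddle point 1.42 Å, in the product form 1.50 Å, and Co3-C6 runs from 2.04 Å at the transition state to 1.96 Å in the product form. The angle Co3-H3-C1 is 83° in the transition structure. The alkene starts turned across the bond from Co3 to H3 and has not fully lined up at the transition state. The calculation did not choose which carbon ends on cobalt; the drawing set it.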